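How high is the barrier in this step? I turn to the drawing. `[Rh+2:2]<-1<-2<-3<-4(<-[n:4]5ccccc5-c5[cH:5]cc(s5)-c5nc(sc5)Nc5cc(C)ccn5)(<-[c]5(C)[c]4([c]1([c]2([c-]35C)C)C)C)[O:3]C(C(C)(C)C)=[O:6]>>[Rh+2:2]<-1<-2<-3<-4<-5(<-[c]6([c]4([c-]3(C)[c]2([c]61C)C)C)C)([c:5]1cc(sc1-c1cccc[n:4]15)-c1csc(Nc2nccc(c2)C)n1)<-[O:3]=C([OH:6])C(C)(C)C` What happens here is a carbon-hydrogen cleavage at rhodium in which a bound carboxylate takes the hydrogen. I see pyridine nitrogen N4 on Rh2, with a thiophene ring attached to that pyridine, and C5 of the thiophene carries H5. The origin of both geometries and energies is OrbMol v2, which is a neural network potential. At the start Rh2 carries pentamethylcyclopentadienyl and pivalate. O3 and O6 sit on the same carbon of the pivalate. As drawn, Rh2-C5 and H5-O6 form, and C5-H5 breaks. The drawing omits it, but at the start C5 is in contact with Rh2. The start is the form with one carboxylate arm free, and the cost of getting there from the chelate is left out. The system is a singly charged cation, computed without a counterion.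

The forecaster saw the structures, the kind of step and a remark on the starting form, and no number. It took Rh2 for a crowded, electron-poor centre, with N4 as the directing arm and O6, the free carbonyl oxygen of the pivalate, left to act as an internal base. It reasoned that C5, already leaning in side-on toward Rh2, made the complex pre-organised, with the costly opening of the chelate and rotation of the heteroaryl ring paid before the start, so it judged the barrier modest. It treated the remote thiazole-bearing group as of little account, counted the strong base as a help, and counted the tert-butyl group and the methylated ring as a slight burden. At the saddle point it pictured the metal-carbon bond as almost formed, running ahead of the departure of the proton, with C5-H5 well stretched and H5 roughly midway to O6. For the end it pictured a strong metal ring carrying neutral pivalic acid through O3, and it judged that the cation in the gas phase held the acid well, so the step came out mildly downhill.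

Now I open the calculation. OrbMol v2 approximates ωB97M-V/def2-TZVPD; a small network taught at that level on like steps corrected its electronic energies. I read the energies next. The zero is the first minimum, with gas-phase electronic energy. The computation yields a climb of 11.7 kcal/mol to the saddle point. A single starting conformer lies behind the barrier. For the barrier the forecast stood at 9.0 kcal/mol, 2.7 kcal/mol too low. Zero-point energy is missing from the electronic energies, and a hydrogen moves in this step. Counted from the start, the final form is 3.8 kcal/mol lower. The guess of -6.0 kcal/mol for the end minus the start lay 2.2 kcal/mol too low. I note a barrier of 15.5 kcal/mol for the way back.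

Then I turn to the geometry. Rh2-C5 is 2.53 Å at the outset, 2.21 Å at the top and 2.03 Å at the finish. For Rh2-C5 at the saddle the forecast came to 2.17 Å, 0.04 Å too short. C5-H5 is 1.08 Å at the outset and 1.34 Å at the top. On C5-H5 in the transition state the forecaster said 1.33 Å, which is 0.01 Å too short. H5-O6 is 1.30 Å at the top and 0.98 Å at the finish. The angle C5-H5-O6 measures 168° at the top. Rh2-O3 moves from 2.06 Å through 2.10 Å at the top to 2.17 Å. The angle N4-Rh2-C5 is 78° at the top and 78° at the finish.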